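`CC1(C)[C@@H](C=O)[C@H:4]2[N:9]=[N:6][C@@H:1]1[CH:5]=[N:7]2`

The ring carbon next to C1 carries two methyl groups, and the ring carbon next to C4 carries a formyl group. C1 bears a hydrogen and is bonded to N6 and C5. C4 bears a hydrogen and is bonded to N9 and N7. N6 and N9 are joined by a double bond, and so are C5 and N7. Three bridges of two atoms each therefore link C1 and C4: the nitrogen pair N6 and N9, the pair C5 and N7, and the pair of saturated carbons with their methyl and formyl groups. Any two of these bridges close a six-membered ring.

What does the step do to this molecule? As drawn, it reads `CC1(C)[C@@H](C=O)[C@H:4]2[N:9]=[N:6][C@@H:1]1[CH:5]=[N:7]2>>CC1(C)[C@@H](C=O)[CH:4]=[N:7][CH:5]=[CH:1]1.[N:6]#[N:9]`. As drawn, from left to right, this step is a retro-Diels-Alder loss of dinitrogen from the bicyclic adduct of an azine and an alkene.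

Which bonds are touched? Each of them can be followed by its length and its bond order, and by bond order is meant the Wiberg bond order in the IAO basis. C1-N6 and N9-C4 break. N6-N9 rises to a triple bond, and the nitrogen pair leaves as dinitrogen. C4-N7 rises to a double bond, C1-C5 rises to a double bond, and N7-C5 drops to a single bond. The two saturated carbons keep their groups and stay in the six-membered ring that remains.

What should one look for, going by the structures alone? The forecaster reasoned that the driving force would be very large because free dinitrogen and a conjugated ring would come out of a bicyclic azo compound. It expected an early transition state from this driving force. The forecaster argued that the lone pairs on the nitrogens would already weaken the azo bridge. The forecaster concluded that this weakening and the stability of dinitrogen would keep the barrier down. The forecaster expected the two bridgehead bonds to differ. N9-C4 should run ahead of C1-N6, since the developing double bond between C4 and N7 would help the departing fragment. C1 would get little such help from the gem-dimethyl carbon beside it. The forecaster pictured both cleavages passing through a single transition state, with no intermediate and no second stage.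

How many stages does the calculation find? The blind forecast that the path would run in one stage holds: the path has a single stage.

Energies now enter the account, and energies are given in electronic energy at B3LYP-D3(BJ)/def2-SVP in the gas phase, unless something else is named, and a barrier is counted from the minimum at the reactant end of the path. The pair to watch on the climb is C1-N6 and N9-C4. In the calculation, at 26% of the stretch of the path in which the bonds change the electronic energy at B3LYP-D3(BJ)/def2-SVP in the gas phase is 8.9 kcal/mol above the minimum at the reactant end of the path, with C1-N6 at 1.84 Å (bond order 0.57), N9-C4 at 1.81 Å (0.58).

Where on the path does the transition state lie? The transition state comes at 28% of the stretch of the path in which the bonds change. As for its place, the blind forecast that the transition state would be early does not hold: judged by how far the bond changes have come, the transition state is central.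

How high is the top of the path? The climb comes out as an 8.9 kcal/mol barrier in electronic energy above the minimum at the reactant end of the path at B3LYP-D3(BJ)/def2-SVP in the gas phase. Beside it stands a 12.4 kcal/mol barrier in electronic energy above the minimum at the reactant end of the path at ωB97M-V/def2-TZVP//B3LYP-D3(BJ)/def2-SVP in the gas phase. The blind forecast of 22.0 kcal/mol for the barrier in electronic energy above the minimum at the reactant end of the path at B3LYP-D3(BJ)/def2-SVP in the gas phase came out 13.1 kcal/mol too high.

Do C1-N6 and N9-C4 change one after the other, or as a pair? Along the path, C1-N6 reaches half of its change at 33% of the stretch of the path in which the bonds change, and N9-C4 reaches half of its change at 34% of that stretch. C1-N6 and N9-C4 are about equally far along at the transition state. The sequence: the blind forecast that N9-C4 would change before C1-N6 along the path does not hold: along the path C1-N6 and N9-C4 change together.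

What do the same two bonds look like toward the close of the stretch? There, at 95% of the stretch of the path in which the bonds change the electronic energy at B3LYP-D3(BJ)/def2-SVP in the gas phase is 17.8 kcal/mol below the minimum at the reactant end of the path, with C1-N6 at 2.52 Å (bond order 0.05), N9-C4 at 2.51 Å (0.05). The point at 95% of that stretch is not the path's end: its energy stands 15.5 kcal/mol above the minimum at the product end of the path. The calculation gives a -33.3 kcal/mol reaction energy in electronic energy between the minima at the two ends of the path at B3LYP-D3(BJ)/def2-SVP in the gas phase.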